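Look at what sits on the reacting atoms in the reaction in front of you: `CO[B:9](OC)[CH2:3][CH:1]=[CH2:8].FC(F)[CH:5]=[O:6]>>CO[B:9](OC)[O:6][C@H:5](C(F)F)[CH2:8][CH:1]=[CH2:3]`. As drawn, from left to right, this step is an allylboration of an aldehyde. What do you see on the boron side? That molecule is dimethyl allylboronate: B9 carries two methoxy groups and is bonded to the methylene carbon C3, and C3 is joined to C1, which is double-bonded to the methylene end C8. And the partner? It is difluoroacetaldehyde: the carbonyl carbon C5 bears one hydrogen and a difluoromethyl group, and it is double-bonded to the oxygen O6. Which bonds must change? C8-C5 forms, and B9-O6 forms, while C3-B9 breaks. What happens to the double bonds? O6-C5 drops to a single bond, C8-C1 drops to a single bond, and C1-C3 rises to a double bond. Where do you end up? In the product, C5 is a stereocentre holding O6, C8, a hydrogen and the difluoromethyl group, B9 is bonded to O6 and two methoxy groups, and C3 is the methylene end of the alkene. Barriers are told in electronic energy, at B3LYP-D3(BJ)/def2-SVP; no structure was relaxed in a solvent model: each such model acts on the gas-phase geometries as they are; every barrier is taken from the separated molecules. This step's numbers are for its boat transition state, which lies above the chair. In the gas phase this step's barrier is 2.3 kcal/mol; in a conductor-like polarizable continuum model of toluene it is 2.6 kcal/mol, and the shift is +0.3 kcal/mol. In the class as counted, 56 steps, a median shift of +0.7 kcal/mol is found, and a span of +0.4 kcal/mol to +1.3 kcal/mol for eight of ten; this step, itself counted, lies below that span. When a further step of the class is taken up, the barrier in the gas phase plus 0.7 kcal/mol serves as the estimate of the one in the conductor-like model of toluene; the margin on that is 0.6 kcal/mol, the farthest that the span runs from its median; no error of a continuum model is in that margin, only the spread of the shift; with 0.6 kcal/mol of margin on 0.7 kcal/mol, eight cases of ten share the sign of the shift, while its size runs from +0.4 kcal/mol to +1.3 kcal/mol. This step's barrier by the rule is 2.3 kcal/mol plus 0.7 kcal/mol, which is 3.0 kcal/mol; the calculation in the conductor-like model of toluene gives 2.6 kcal/mol, so that 0.4 kcal/mol lies between the two, inside the margin; with nothing added the gap would be 0.3 kcal/mol: on this step the rule does worse than leaving the barrier as it is; a step past the span's end nearer the median may still be inside the margin, which goes by the longer side.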